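The drawing of this case, `O=[C:9]=[C:1](Cl)Cl.CC(C)CC(C)(C)[C:6]#[CH:2]>>CC(C)CC(C)(C)[C:6]1=[CH:2][C:1](Cl)(Cl)[C:9]1=O`, puts two chlorine atoms on C1, a hydrogen on C2, and on C6 a tertiary alkyl group whose attached carbon bears two methyl groups and an isobutyl chain. The step drawn here, read from left to right, is a [2+2] cycloaddition of a ketene with an alkyne to a cyclobutenone. On the left stand `O=[C:9]=[C:1](Cl)Cl`, dichloroketene, whose carbonyl carbon C9 is doubly bonded to C1, and `[CH:2]#[C:6]C(C)(C)CC(C)C`, a terminal alkyne whose triple bond joins C6 to C2. On the right stands the single molecule `CC(C)CC(C)(C)[C:6]1=[CH:2][C:1](Cl)(Cl)[C:9]1=O`, which contains a four-membered ring. Two bonds are new on the product side: C1-C2 forms between the dichloro carbon of the ketene and the terminal alkyne carbon, and C9-C6 forms between the carbonyl carbon and the substituted alkyne carbon. None of the drawn bonds is gone outright: C1-C9 drops to a single bond, and C6-C2 is a double bond in the product. Which end of the alkyne meets which end of the ketene is part of the drawing: the tertiary alkyl group stands on the alkene carbon next to the carbonyl carbon, and the hydrogen on the alkene carbon next to the dichloro carbon. A single level serves throughout, B3LYP-D3(BJ)/def2-SVP in the gas phase, for geometries and harmonic frequencies too; throughout this class two molecules become one; both reaction energies are differences between the separate, relaxed molecules of the two sides, product side less reactant side; free energies are for ideal gases at 298.15 K, each species at 1 atm; the entropy term of a correction is minus that temperature times the change of entropy, so a loss of entropy gives it a plus sign. This step has an electronic reaction energy of -60.2 kcal/mol; in free energy it stands at -44.8 kcal/mol: a correction of +15.4 kcal/mol. The entropy term alone comes to +12.7 kcal/mol: the product is one molecule where two moved and turned freely, and that motion is now vibration; zero-point energy and thermal enthalpy make up the other +2.7 kcal/mol of the correction. Class aside, over 30,148 computed steps in which two molecules become one, none larger than 28 non-hydrogen atoms, +18.1 kcal/mol is the median correction, and from +16.0 kcal/mol to +19.8 kcal/mol lie four in five; for a similar step of a class not counted here the rule by the count of molecules says: add 18.1 kcal/mol to its electronic reaction energy; margin 2.1 kcal/mol. The margin is too narrow for some kinds of joining, though, whose correction is only about 15 kcal/mol. The 108 steps counted for this class have their median correction at +16.4 kcal/mol, and four in five of the corrections lie between +15.1 kcal/mol and +18.1 kcal/mol; this step lies inside that range. To estimate the reaction energy in free energy of a further step of this class, add 16.4 kcal/mol to its electronic reaction energy and allow a margin of 1.7 kcal/mol (how far that range reaches from its median: at least four in five of the counted steps stay within that margin); a margin here is on the correction alone, not on the reaction energy's own accuracy. For this step the estimate by the count of molecules is -42.1 kcal/mol, the computed value -44.8 kcal/mol: 2.7 kcal/mol away, outside the count's margin of 2.1 kcal/mol. With the class's median instead, -60.2 kcal/mol plus 16.4 kcal/mol makes -43.8 kcal/mol, 1.0 kcal/mol away from the computed -44.8 kcal/mol, inside the class's margin of 1.7 kcal/mol; here the class's rule comes nearer.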